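In `C[N:8]1[C@H]2C=C[C@@H]1[CH2:6]2` the nitrogen N8 carries a methyl group and bridges two ring carbons, each of which bears one hydrogen. The same two carbons are joined on one side by a carbon-carbon double bond and on the other by the methylene carbon C6. C6 is thus linked to N8 through either bridgehead carbon, and is itself not bonded to it. One of the hydrogens on C6 is H6. In the product `C[NH+:8]1[C@H]2C=C[C@@H]1[CH-:6]2` this hydrogen stands on nitrogen. C6-H6 breaks and N8-H6 forms. As drawn, N8 then bears a formal positive charge and C6 a formal negative charge; the molecule as a whole stays neutral, and the carbon skeleton, the double bond and the methyl group are drawn unchanged. At the saddle point the reacting atoms form a ring of four atoms.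

The saddle point and the minima on both sides of it were optimised at B3LYP-D3(BJ)/def2-SVP in the gas phase; every other level enters as a single point on those geometries. How high is the climb for moving a hydrogen from carbon to nitrogen with separation of formal charge? How far does the number move when the level is changed while the geometries are kept? For what comes next, energies are given in electronic energy at B3LYP-D3(BJ)/def2-SVP in the gas phase, unless something else is named, and a barrier is counted from the minimum at the reactant end of the path.

The shifts come before the barriers themselves, starting with the level whose name stands closest to that of the optimisation. In electronic energy in the gas phase, the change from B3LYP-D3(BJ)/def2-SVP to B3LYP/def2-SVP//B3LYP-D3(BJ)/def2-SVP moves the barrier, counted from the minimum at the reactant end of the path, by 0.3 kcal/mol, which counts as about the same. The next level changes both parts of the name. In electronic energy in the gas phase, the change from B3LYP-D3(BJ)/def2-SVP to M06-2X/def2-TZVP//B3LYP-D3(BJ)/def2-SVP moves the barrier, counted from the minimum at the reactant end of the path, by 0.6 kcal/mol, which counts as about the same. The third level shares its basis set with the second. In electronic energy in the gas phase, the change from B3LYP-D3(BJ)/def2-SVP to ωB97M-V/def2-TZVP//B3LYP-D3(BJ)/def2-SVP moves the barrier, counted from the minimum at the reactant end of the path, by 0.3 kcal/mol, which counts as about the same.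

Now the heights, in the same order of levels. For the transfer of H6, on the geometries optimised at B3LYP-D3(BJ)/def2-SVP, the saddle point's and those of the minima on both sides, the barrier in electronic energy above the minimum at the reactant end of the path in the gas phase comes to 67.7 kcal/mol at B3LYP-D3(BJ)/def2-SVP, 68.0 kcal/mol at B3LYP/def2-SVP, 68.4 kcal/mol at M06-2X/def2-TZVP and 68.0 kcal/mol at ωB97M-V/def2-TZVP.

What remains is the energy of the charge-separated product relative to the starting amine. At the level of the optimisation the calculation gives a reaction energy of 64.0 kcal/mol in electronic energy between the minima at the two ends of the path at B3LYP-D3(BJ)/def2-SVP in the gas phase. The single points then give a reaction energy of 64.6 kcal/mol in electronic energy between the minima at the two ends of the path at B3LYP/def2-SVP//B3LYP-D3(BJ)/def2-SVP in the gas phase. Next comes a reaction energy of 62.2 kcal/mol in electronic energy between the minima at the two ends of the path at M06-2X/def2-TZVP//B3LYP-D3(BJ)/def2-SVP in the gas phase. The series closes with a reaction energy of 61.8 kcal/mol in electronic energy between the minima at the two ends of the path at ωB97M-V/def2-TZVP//B3LYP-D3(BJ)/def2-SVP in the gas phase.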